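Question: in the step `Clc1cccc([C:2]([C:4]2=[C:5]([CH3:8])CCC2)=[O:3])c1>>Clc1cccc(/[C:2](=[C:4]2\CCC[C:5]2=[CH2:8])[OH:3])c1`, which bonds change between which atoms, and how high is the barrier? The reactant `[CH3:8][C:5]1=[C:4]([C:2](=[O:3])c2cccc(Cl)c2)CCC1` is an aryl ketone. Its carbonyl carbon C2 carries the oxygen O3, a phenyl ring with chlorine at the meta position, and the ring carbon C4. C4 is joined by a double bond to C5, and C5 carries the methyl carbon C8, one of whose hydrogens is named H8. The ring that holds this double bond has five members, three of them methylene groups. As drawn, from left to right, this step is a [1,5] sigmatropic shift of hydrogen from a methyl group, cis to the carbonyl group, to the oxygen of an enone or enal, giving a dienol. H8 changes partners: H8-C8 breaks and H8-O3 forms. The chain between these two ends runs C8, C5, C4, C2, O3. C2-O3 drops to a single bond, and O3 now stands as a hydroxyl oxygen holding the former H8. C5-C4 drops to a single bond. C8-C5 rises to a double bond, and C8 now stands as a methylene end outside the ring. C4-C2 rises to a double bond, which joins the ring to a carbon bearing the hydroxyl group and the aryl ring. Barriers from the reactant at its lowest located minimum, in electronic energy, in the gas phase, on geometries optimised at B3LYP-D3(BJ)/def2-SVP. 31.3 kcal/mol at M06-2X/def2-TZVP, 32.0 kcal/mol at ωB97M-V/def2-TZVP: this step's barrier moves by +0.7 kcal/mol between the two. For that change the class's median is +0.5 kcal/mol over 225 steps computed alike; eight of ten lie between +0.2 kcal/mol and +0.8 kcal/mol; this step lies inside that span. Take what M06-2X/def2-TZVP gives for the barrier of a next step computed alike, add the class's median, and the result estimates the ωB97M-V/def2-TZVP barrier within an allowance of 0.3 kcal/mol: in the class itself that held for eight of ten or more of the steps. This step's own barriers, 31.3 kcal/mol at M06-2X/def2-TZVP and 32.0 kcal/mol at ωB97M-V/def2-TZVP, differ by 0.7 kcal/mol; the sum with the median, 31.8 kcal/mol, is 0.2 kcal/mol off, within the allowance. The 225 steps counted include this step.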